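Look first at what is drawn: `C[C:4](C)=[S+:3][O-:5].CC(C)(C)[C:8]#[C:6]C>>CC(C)(C)[C:8]1=[C:6](C)[O:5][S:3][C:4]1(C)C`. On the left, C4 carries two methyl groups and a double bond to S3, and S3 carries O5, with the positive charge on S3 and the negative charge on O5. In the alkyne, C8 bears a tert-butyl group and C6 bears a methyl group.

As drawn, from left to right, this step is a 1,3-dipolar cycloaddition of a sulfine (a thiocarbonyl oxide) to an alkyne.

What has to change? Two bonds form, C4-C8 and O5-C6, and they close a ring of five atoms: C4, S3, O5, C6 and C8. C4-S3 drops to a single bond, and C8-C6 goes from triple to double.

Before any number, ask what you can reason from the structures alone. The forecaster reasoned that sulfines are modest dipoles and that unactivated alkynes are poor partners for them. The climb would be pushed up further at the C4-C8 end. The two methyl groups on C4 and the tert-butyl group on C8 would have to splay apart there. The forecaster argued that the linear alkyne could not relieve this.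

And the energy released? The forecaster reasoned that trading two pi bonds for two sigma bonds should be a gain. That gain would be tempered by the weak sulfur-oxygen single bond that stays in the ring. It would also be tempered by the loss of the sulfine's delocalised charge and by a tert-butyl-bearing alkene carbon next to a ring carbon with two methyls. The step should still end clearly below its start.

Now to the calculation. Unless something else is named, an energy here is an electronic energy at ωB97M-V/def2-TZVP on geometries from B3LYP-D3(BJ)/def2-SVP in the gas phase, and a barrier is counted from the complex of the two partners. How high is the climb? The calculation finds a barrier in electronic energy above the complex of the two partners at ωB97M-V/def2-TZVP//B3LYP-D3(BJ)/def2-SVP in the gas phase that comes to 34.2 kcal/mol. The blind forecast of 27.0 kcal/mol for the barrier in electronic energy above the complex of the two partners at ωB97M-V/def2-TZVP//B3LYP-D3(BJ)/def2-SVP in the gas phase came out 7.2 kcal/mol too low.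

Now walk through the kinds of energy. Next on the ladder stands a barrier in electronic energy with zero-point energy above the complex of the two partners at ωB97M-V/def2-TZVP//B3LYP-D3(BJ)/def2-SVP in the gas phase that comes to 34.7 kcal/mol. Enthalpy comes after it, with a barrier in enthalpy above the complex of the two partners at ωB97M-V/def2-TZVP//B3LYP-D3(BJ)/def2-SVP in the gas phase that comes to 33.3 kcal/mol.

What is the free energy of activation? It is the quantity that enters the rate constant of a step, with thermal motion and disorder included. In harmonic form you get a barrier in free energy (harmonic, 1 atm) above the complex of the two partners at ωB97M-V/def2-TZVP//B3LYP-D3(BJ)/def2-SVP in the gas phase that comes to 38.3 kcal/mol. Treating the low modes after Grimme brings a barrier in free energy (low modes after Grimme, 1 atm) above the complex of the two partners at ωB97M-V/def2-TZVP//B3LYP-D3(BJ)/def2-SVP in the gas phase that comes to 36.7 kcal/mol. For the other standard state, the harmonic treatment has a barrier in free energy (harmonic, 1 M) above the complex of the two partners at ωB97M-V/def2-TZVP//B3LYP-D3(BJ)/def2-SVP in the gas phase that comes to 38.3 kcal/mol. The Grimme treatment there has a barrier in free energy (low modes after Grimme, 1 M) above the complex of the two partners at ωB97M-V/def2-TZVP//B3LYP-D3(BJ)/def2-SVP in the gas phase that comes to 36.7 kcal/mol.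

What does the choice of method do to this barrier? Keeping the structures of the saddle point and of the minima on both sides as B3LYP-D3(BJ)/def2-SVP gave them, the barrier in electronic energy above the complex of the two partners in the gas phase is 27.0 kcal/mol at B3LYP-D3(BJ)/def2-SVP, 26.2 kcal/mol at B3LYP-D3(BJ)/6-31G(d), 34.8 kcal/mol at M06-2X/def2-TZVP, 31.9 kcal/mol at PBE0-D3(BJ)/def2-TZVP and 34.2 kcal/mol at ωB97M-V/def2-TZVP. Take each against the geometry's own level. In electronic energy in the gas phase, the change from B3LYP-D3(BJ)/def2-SVP to B3LYP-D3(BJ)/6-31G(d)//B3LYP-D3(BJ)/def2-SVP moves the barrier, counted from the complex of the two partners, by 0.9 kcal/mol, which counts as about the same. Next, in electronic energy in the gas phase, the change from B3LYP-D3(BJ)/def2-SVP to PBE0-D3(BJ)/def2-TZVP//B3LYP-D3(BJ)/def2-SVP raises the barrier, counted from the complex of the two partners, by 4.8 kcal/mol. Finally, in electronic energy in the gas phase, the change from B3LYP-D3(BJ)/def2-SVP to M06-2X/def2-TZVP//B3LYP-D3(BJ)/def2-SVP raises the barrier, counted from the complex of the two partners, by 7.8 kcal/mol.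

Where does the step lead? It ends at a reaction energy of -32.4 kcal/mol in electronic energy between the minima at the two ends of the path at ωB97M-V/def2-TZVP//B3LYP-D3(BJ)/def2-SVP in the gas phase. Beside that stands a reaction energy of -39.1 kcal/mol in electronic energy between the minima at the two ends of the path at B3LYP-D3(BJ)/def2-SVP in the gas phase. The blind forecast of -38.0 kcal/mol for the reaction energy in electronic energy between the minima at the two ends of the path at ωB97M-V/def2-TZVP//B3LYP-D3(BJ)/def2-SVP in the gas phase came out 5.6 kcal/mol too low.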